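`O=[N+]([O-])/[CH:2]=[CH:3]/[CH:5]=[CH2:8].CO/[CH:7]=[CH:1]/C#N`

Start with what the drawings give. The partner `CO/[CH:7]=[CH:1]/C#N` is common to both reactions: a methoxy group on C7, a cyano group on C1. The diene carries the one change, on its end carbon C2: a nitro group in `[CH2:8]=[CH:5]/[CH:3]=[CH:2]/[N+](=O)[O-]`, a methyl group in `[CH2:8]=[CH:5]/[CH:3]=[CH:2]/C`. Call these the nitro member and the methyl member. C2-C1 forms. The varied group sits directly on an atom that gains a bond. The far end of the diene, C8, is a bare methylene end, and C8-C7 forms there. The reacting atoms form a ring of six atoms, and both members take the exo path.

The forecaster reasoned that the methyl group would lift the occupied frontier level of the diene only a little, and that the methoxy group would blunt the pull of the cyano group. The orbital gap should then stay wide and the barrier fairly high. The forecaster thought the nitro group would strongly lower the empty frontier level of the diene. It reasoned that the methoxy group would make the dienophile a good donor. The forecaster judged that the bond from C1 to the nitro-bearing C2 would take back some of that gain. It expected the narrowed gap to outweigh this loss. The forecaster concluded that the nitro member should have the lower barrier, by a clear gap.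

Barriers are counted from the separated molecules; unless something else is named they are given in electronic energy, in the gas phase, at ωB97M-V/def2-TZVP//B3LYP-D3(BJ)/def2-SVP. On the direction of the effect, the blind forecast that the nitro member would have the lower barrier does not hold: the barrier in electronic energy above the separated molecules at ωB97M-V/def2-TZVP//B3LYP-D3(BJ)/def2-SVP in the gas phase for the nitro member, 26.3 kcal/mol, is higher than that for the methyl member, 25.1 kcal/mol. The blind forecast of 3.0 kcal/mol for the gap by which the nitro member would lie below the other, both barriers taken in electronic energy above the separated molecules at ωB97M-V/def2-TZVP//B3LYP-D3(BJ)/def2-SVP in the gas phase, came out 4.2 kcal/mol too large. In the calculation, the barrier in electronic energy above the separated molecules at ωB97M-V/def2-TZVP//B3LYP-D3(BJ)/def2-SVP in the gas phase of the nitro member lies 1.2 kcal/mol above that of the methyl member.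

Now the transition states. The group stands on C2. The bond to ask about next is C2-C1. C2-C1 at the transition state of the nitro member, 2.24 Å, is shorter than that bond at the transition state of the methyl member, 2.37 Å. Then C8-C7, at the methylene end. C8-C7 at the transition state of the methyl member, 2.05 Å, is shorter than that bond at the transition state of the nitro member, 2.12 Å.

Bond orders come next: the bond orders are of Wiberg's kind, in the IAO basis, at B3LYP-D3(BJ)/def2-SVP. For the methyl member on its own, at the transition state of the methyl member, C2-C1 is less advanced than C8-C7. Setting the two members side by side, the mean share of their change in bond order that the two forming bonds have made at the transition state of the methyl member, 40%, and that at the transition state of the nitro member, 40%, are about the same. On how evenly the two bonds change, the synchronicity at the transition state of the methyl member, 0.81, is smaller than that at the transition state of the nitro member, 0.92. As for the position on the path, the transition state is central in both members.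

Where the step ends: the reaction energy in electronic energy between the separate, relaxed molecules of the two sides at ωB97M-V/def2-TZVP//B3LYP-D3(BJ)/def2-SVP in the gas phase for the methyl member, -39.9 kcal/mol, and that for the nitro member, -40.3 kcal/mol, are about the same.

Does the C8-C7 distance at the transition state go along with the barrier in this pair?

In this pair the lower barrier in electronic energy above the separated molecules at ωB97M-V/def2-TZVP//B3LYP-D3(BJ)/def2-SVP in the gas phase goes with the shorter C8-C7 distance at the transition state.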